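How far along its path does the saddle point lie when this ring comes apart, `CC(C)Cc1ccc(-[c:2]2[n:6][s:5][c:3](=O)[o:7]2)cc1>>CC(C)Cc1ccc([C:2]#[N+:6][S-:5])cc1.O=[C:3]=[O:7]`?

Two bonds have to break, C2-O7 and S5-C3, and no bond has to form between atoms that start out unbonded. As drawn, from left to right, this step is a loss of carbon dioxide from a 1,3,4-oxathiazol-2-one to a nitrile sulfide.

Let us read the reactant atom by atom. Walking around its ring, you meet five atoms: C2, N6, S5, C3 and O7. C2 is joined to N6 and to O7, and it also carries the aryl group. C3 is joined to S5 and to O7, and it also carries a carbonyl oxygen outside the ring. O7 therefore bridges the two ring carbons, while N6 and S5 form the other bridge between them. N6, S5 and O7 carry no substituents, and none of the five ring atoms bears a hydrogen.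

The aryl group on C2 is a benzene ring with an isobutyl group in the para position. That group is attached through its methylene end, and the next carbon along bears two methyl groups. The reacting atoms themselves are therefore flanked by very few groups: the benzene ring on C2, the carbonyl oxygen on C3, and nothing on the three heteroatoms.

Now cut the ring at the two bonds named above, and it splits into two fragments. One fragment holds C3, O7 and the carbonyl oxygen. In it, C3-O7 rises to a double bond, and C3 ends up as the central carbon of carbon dioxide, doubly bonded to each oxygen.

The other fragment holds C2, N6 and S5 as an open chain on the aryl group. C2-N6 becomes the triple bond drawn in the nitrile sulfide. N6 and S5 remain neighbours on both sides of the arrow. As drawn, N6 carries a formal positive charge in this product and S5 a formal negative one, whereas the reactant is drawn with no formal charges. The benzene ring and the isobutyl group stay as they are and remain attached to C2.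

So one molecule goes in and two come out. A path was followed from the saddle point down to both ends, and the question now is how much of the change in each breaking bond has happened at the saddle point.

How far a bond has come means the share that it has made of its change in Wiberg bond order between the path's two ends; energies are electronic, at B3LYP-D3(BJ)/def2-SVP, in the gas phase, counted from the minimum at the reactant end of the path. 33.5 kcal/mol up to the saddle point, +8.5 kcal/mol from end to end of the path. At the saddle point C2-O7 measures 2.05 Å (bond order 0.27) and S5-C3 measures 2.19 Å (bond order 0.53). On the mean the two breaking bonds have come 62% of their way at the saddle point; the 44 steps of its class computed alike show a median of 62%, eight of ten between 61% and 63%: this step lies at that median. Of these steps the half with a reaction energy of +8.6 kcal/mol or under has its saddle points at a median of 62%, the other half at 62%: within a point of each other: in this class the two halves do not part; this step is of the less uphill half. The 87 classes computed alike, cut in three by their median reaction energies: in the most downhill third (-107.9 kcal/mol to -31.5 kcal/mol) the classes' saddle points lie at a median of 27%, in the middle third at 39%, in the third at the uphill end (-9.5 kcal/mol to +39.7 kcal/mol) at 51%; this step's class, at +8.6 kcal/mol, is of the last third; for related steps textbooks know this direction, the more downhill the earlier the saddle point, as the Hammond postulate. In 100 of every 100 steps of this step's class the bond that stands in C2-O7's place is further along at the saddle point than the one in S5-C3's, in 0 the other way round; in 0 the two are level or no call can be made; in this step C2-O7 is the further along. A next step of this step's class has one point to allow for around the class's median: eight of ten or more of its steps keep within that. B3LYP-D3(BJ)/def2-SVP puts this step's barrier too low: on the same geometries ωB97M-V/def2-TZVP gives 41.0 kcal/mol. ωB97M-V/def2-TZVP also gives this step a reaction energy of +17.2 kcal/mol, though it may overshoot there. At ωB97M-V/def2-TZVP the median reaction energy for this step's class would be about +18 kcal/mol in place of +8.6 kcal/mol.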